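A: The bonds to settle in `Fc1cccc([C@@H:4]2[CH2:9][CH:5]=[N:7]2)c1>>Fc1cccc(/[CH:4]=[N:7]\[CH:5]=[CH2:9])c1` are C9-C4, C9-C5, N7-C4 and C5-N7. C9-C4 breaks, and it is the one bond of the four that is lost. C5-N7 drops to a single bond. C9-C5 rises to a double bond, and N7-C4 rises to a double bond.

B: Is any new pair of atoms joined?

A: None. C9-C5, N7-C4 and C5-N7 each link atoms that are bonded in the reactant, and each of those links survives in the product.

B: What does the reactant look like around those atoms?

A: C4, C9, C5 and N7 make up a four-membered ring of three carbons and one nitrogen. C4 is a stereocentre and carries one hydrogen and the meta-fluorophenyl group. C9 is a methylene group between C4 and C5. C5 carries one hydrogen and the double bond to N7, and N7 carries no hydrogen.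

B: And the other end?

A: The product `[CH2:9]=[CH:5]/[N:7]=[CH:4]\c1cccc(F)c1` is an open chain of the same four atoms, running C4, N7, C5, C9, with a double bond at each end and a single bond in the middle. C9 is now a methylene end, and C4 is no longer a stereocentre. As drawn, the fluorophenyl group on C4 and the carbon C5 stand on the same side of the N7-C4 double bond. None of the bonds of the fluorophenyl group is on our list.

B: Then, counting outside the fluorophenyl group, one double bond in the reactant and two in the product. How high is the barrier to this ring opening?

A: Energies are electronic, at B3LYP-D3(BJ)/def2-SVP; the barrier is counted from the minimum at the reactant end of the path; each number in a solvent rests on single points at the gas-phase geometries and is set against the gas phase; 0.5 kcal/mol or less counts as about the same. The calculation finds for this step a barrier of 34.6 kcal/mol in the gas phase.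

B: That path starts from the ring with C9 bonded to C4.

A: In the conductor-like model acetonitrile raises the barrier by 0.1 kcal/mol and toluene leaves it unchanged to the tenth of a kcal/mol: both count as about the same as in the gas phase.

B: In SMD acetonitrile raises the barrier by 1.1 kcal/mol and toluene raises it by 1.1 kcal/mol.

A: For toluene SMD leaves the barrier 1.1 kcal/mol above the conductor-like model's, the larger of the two gaps between the models.

B: The charges are IAO charges.

A: The labelled atoms are C4, the ring carbon bearing the fluorophenyl group, C9, the methylene carbon, C5, the carbon doubly bonded to nitrogen in the reactant, and N7, that nitrogen; C9-C4 breaks, C9-C5 and N7-C4 rise to double bonds, and C5-N7 drops to a single bond.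

B: Signs aside, the labelled atoms bear about as much charge at the transition state as at the reactant end of the path. Take 100 steps computed alike whose labelled atoms bear about as much charge, signs aside, at the transition state: acetonitrile in the conductor-like model lowers the barrier in 48 of them, leaves it about the same in 35 and raises it in 17; this step is among the 35 with about the same barrier; in SMD acetonitrile raises this step's barrier.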